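What does it cost this ring to come apart?

The step as drawn is `O=[S@:6]1[CH2:4][CH:9]=[CH:8][C@H:1](c2ccccc2Cl)[O:7]1>>O=[S:6]=[O:7].Clc1ccccc1/[CH:1]=[CH:8]\[CH:9]=[CH2:4]`. As drawn, from left to right, this step is a retro-hetero-Diels-Alder loss of sulfur dioxide from a sultine to a diene.

Which bonds have to change? The reactant is a ring of six atoms: S6, O7, C1, C8, C9 and C4. Two bonds break, C4-S6 and C1-O7. C9-C8 drops to a single bond, while C4-C9 and C8-C1 each rise to a double bond. O7-S6 rises to a double bond as well.

What sits on the reacting atoms? S6 carries an oxygen outside the ring, C1 carries an ortho-chlorophenyl group, and C4 is a methylene end.

How long are the two breaking bonds at the saddle point? The ring starts with a C4-S6 distance of 1.85 Å at the reactant end of the path and a C1-O7 distance of 1.43 Å. Next in the calculation stand lengths of 2.18 Å for C4-S6 and 1.99 Å for C1-O7 at the transition state, beside a single imaginary frequency of 359i cm-1. The reacting atoms there form a ring of six atoms, and the transition state is endo.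

How far has each bond come? Here the bond orders are of Wiberg's kind, in the IAO basis and the charges are IAO charges, at B3LYP-D3(BJ)/def2-SVP. The bond order of C1-O7 at the transition state, 0.39, is smaller than that of C4-S6, 0.48. C4-S6 has made 45% of its change in bond order at the transition state, and C1-O7 has made 59% of its change in bond order. Across the pair, the two breaking bonds have made 52% of their change in bond order on average.

And the bonds that gain order? The optimised structure has a C4-C9 bond order of 1.30 and a C8-C1 bond order of 1.32, along with an O7-S6 bond order of 1.06.

Does O7 change its charge on the way? The calculation starts from O7 with a charge of -0.57 e at the reactant end of the path and arrives at O7 with a charge of -0.71 e at the transition state.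

Where between the two ends does this structure lie? The saddle point is central, and along the path the bonds change in one stage.

That leaves the cost itself. Throughout, energies are given in electronic energy at ωB97M-V/def2-TZVP//B3LYP-D3(BJ)/def2-SVP in the gas phase, unless something else is named, and a barrier is counted from the reactant at its lowest located minimum. How high is the climb? The calculation gives a barrier of 29.8 kcal/mol in electronic energy above the reactant at its lowest located minimum at ωB97M-V/def2-TZVP//B3LYP-D3(BJ)/def2-SVP in the gas phase.

Where does the step end? Sulfur dioxide and the open chain stand at an 8.3 kcal/mol reaction energy in electronic energy between the separate, relaxed molecules of the two sides at ωB97M-V/def2-TZVP//B3LYP-D3(BJ)/def2-SVP in the gas phase.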